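`N#CC[N:4]=[N+:1]=[N-:5].N#CC[C:3]1=[CH:8]CCCC1`

Five atoms make up the ring in which the bonds change: N4, N1 and N5 of the azide, C3 and C8 of the alkene. The drawing of the step, with these labels, is `N#CC[N:4]=[N+:1]=[N-:5].N#CC[C:3]1=[CH:8]CCCC1>>N#CC[N:4]1[N:1]=[N:5][C@:3]2(CC#N)CCCC[C@H:8]12`. As drawn, from left to right, this step is a 1,3-dipolar cycloaddition of an azide to an alkene.

Read the azide from left to right. A cyanomethyl group sits on N4, N1 is the central nitrogen with a formal positive charge, and N5 is the terminal nitrogen with a formal negative charge. N4-N1 and N1-N5 are drawn as double bonds.

The other partner holds a six-membered carbon ring. Its double bond joins C3, which bears a second cyanomethyl group, to C8, which bears a hydrogen.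

Two bonds form: N4-C8 and N5-C3. The two ends of the azide, N4 and N5, each take one carbon of the double bond, so a new ring closes on the carbon ring. N4-N1 drops to a single bond, and C8-C3 drops to a single bond. C3 keeps its cyanomethyl group and C8 keeps its hydrogen.

That much stands in the drawing. Where the saddle of the path lies, and what it costs, is a matter for the calculation. Unless something else is named, an energy here is an electronic energy at B3LYP-D3(BJ)/def2-SVP in the gas phase and a barrier is counted from the complex of the two partners. By bond order is meant the Wiberg bond order in the IAO basis.

Where does the transition state lie? The transition state lies at 43% of the stretch of the path in which the bonds change. At that point the atoms to look at are N4 and C8, N5 and C3: 43% into the stretch of the path in which the bonds change, the electronic energy at B3LYP-D3(BJ)/def2-SVP in the gas phase stands at 20.4 kcal/mol above the complex of the two partners; N4-C8 is 2.18 Å long (bond order 0.32), N5-C3 is 2.10 Å long (0.37).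

How high is the barrier on the way to this ring of five atoms? The calculation gives a barrier of 20.4 kcal/mol above the complex of the two partners, in electronic energy at B3LYP-D3(BJ)/def2-SVP in the gas phase. Beside it stands a barrier of 25.4 kcal/mol above the complex of the two partners, in electronic energy at ωB97M-V/def2-TZVP//B3LYP-D3(BJ)/def2-SVP in the gas phase.

How far have N4-C8 and N5-C3 come at the transition state, taken as a pair? The two forming bonds have made 36% of their change in bond order at the transition state, on average: by that measure (under 40% early, over 60% late) it is early; where it lies on the way, in per cent of the stretch, is another measure. Along the whole way, the path has a single stage.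

What do the lengths of N4-C8 and N5-C3 come to where the stretch of changing bonds closes? 100% into the stretch of the path in which the bonds change, the electronic energy at B3LYP-D3(BJ)/def2-SVP in the gas phase stands at 10.1 kcal/mol below the complex of the two partners; N4-C8 is 1.62 Å long (bond order 0.88), N5-C3 is 1.54 Å long (0.93).

The path goes on beyond the point at 100% of that stretch: the energy there is still 12.1 kcal/mol above the minimum at the product end of the path. The whole step has a -22.2 kcal/mol reaction energy between the minima at the two ends of the path, in electronic energy at B3LYP-D3(BJ)/def2-SVP in the gas phase.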